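`CN(C)C(=O)C[C:1]#[CH:4].C[S:2][OH:5]`

Look at what sits on the reacting atoms. C1 and C4 are the two carbons of a triple bond. C4 is the terminal carbon and carries one hydrogen. C1 carries a methylene group, and that methylene is bonded to the carbonyl carbon of a dimethylamide group. In the other partner, S2 carries a methyl group and O5, and O5 carries H5. Here is the step as you have it drawn: `CN(C)C(=O)C[C:1]#[CH:4].C[S:2][OH:5]>>CN(C)C(=O)C[C:1](=[CH2:4])[S@@:2](C)=[O:5]`. As drawn, from left to right, this step is a syn addition of a sulfenic acid to an alkyne over five centres, giving the vinyl sulfoxide.

Now read the drawing atom by atom, as you would on the board. H5 starts on O5 and ends on C4. S2 starts free of C1 and ends bonded to it. So C4-H5 forms, C1-S2 forms and O5-H5 breaks: two bonds form, one breaks. On the right you see C1 and C4 joined by a double bond, C4 carrying two hydrogens, one of them the former H5, and S2 doubly bonded to O5. You now have the whole list of bonds to follow, and the drawing tells you nothing of their timing or of any energy.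

Two conventions go with everything you will read next. Unless something else is named, an energy here is an electronic energy at B3LYP-D3(BJ)/def2-SVP in the gas phase and a barrier is counted from the complex of the two partners. By bond order is meant the Wiberg bond order in the IAO basis, by charge the IAO charge.

Watch C4-H5, C1-S2 and O5-H5 at this point of the path. Once 4% of the stretch of the path in which the bonds change lies behind, the electronic energy at B3LYP-D3(BJ)/def2-SVP in the gas phase has come to 8.9 kcal/mol above the complex of the two partners; C4-H5 measures 1.88 Å (bond order 0.07), C1-S2 measures 2.78 Å (0.07), O5-H5 measures 0.99 Å (0.79).

Keep your eye on the same three bonds and ask: where does the transition state lie? The transition state is reached at 50% of the stretch of the path in which the bonds change. How high does it stand? The calculation finds a barrier that comes to 17.3 kcal/mol in electronic energy above the complex of the two partners at B3LYP-D3(BJ)/def2-SVP in the gas phase. Beside it stands a barrier that comes to 19.1 kcal/mol in electronic energy above the complex of the two partners at ωB97M-V/def2-TZVP//B3LYP-D3(BJ)/def2-SVP in the gas phase. How far have the three bonds moved there? At the transition state the three forming and breaking bonds stand, on average, at 39% of their change in bond order; under 40% counts as early and over 60% as late, so it is early; the per cent of the stretch measures something else, the place on the way. At that same point, how do O5-H5 and C4-H5 compare? At the transition state, O5-H5 and C4-H5 are about equally far along.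

Now the path as a whole. The path runs in one stage. Do O5-H5 and C4-H5 change together or one after the other? Along the path O5-H5 and C4-H5 change together. And where does each of the three bonds pass the middle of its change? C4-H5 reaches half of its change at 54% of the stretch of the path in which the bonds change; C1-S2 reaches half of its change at 53% of that stretch; O5-H5 reaches half of its change at 54% of that stretch.

Now look once more at C4-H5, C1-S2 and O5-H5, at a second point of the path. Once 77% of the stretch of the path in which the bonds change lies behind, the electronic energy at B3LYP-D3(BJ)/def2-SVP in the gas phase has come to 1.2 kcal/mol above the complex of the two partners; C4-H5 measures 1.12 Å (bond order 0.83), C1-S2 measures 2.19 Å (0.66), O5-H5 measures 1.73 Å (0.10).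

The point at 77% of that stretch is not the path's end: its energy stands 18.0 kcal/mol above the minimum at the product end of the path. Over the whole step you get a reaction energy that comes to -16.8 kcal/mol in electronic energy between the minima at the two ends of the path at B3LYP-D3(BJ)/def2-SVP in the gas phase. The def2-SVP basis is too small for the bonds of oxidised sulfur. On the same geometries the more reliable ωB97M-V/def2-TZVP gives this step a reaction energy of -25.2 kcal/mol.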